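The step starts from one molecule and is drawn as `C[c:9]1[c:8](N)[cH:3][nH][c:1]1C>>C[C:9]1=[C:8](N)[CH:3]2N[C:1]12C`. The steps of one class all share one pattern of changing bonds between the same elements; in this step a carbon-carbon bond forms, an aromatic carbon-carbon bond becomes a double bond, two aromatic carbon-carbon bonds become single bonds and two aromatic carbon-nitrogen bonds become single bonds; the members are steps that start from one molecule, taken from two public data sets and computed anew. The class takes in which changing bonds share an atom and leaves out all else in a structure; in size the members go up to 9 non-hydrogen atoms. Among the labelled atoms, the one bond to be made is C1-C3; none is broken, and the other changes are changes of order. The reactant is a pyrrole, a five-membered ring that runs from C1 through the ring nitrogen to C3, then C8 and C9, and back to C1. The nitrogen carries a hydrogen, C1 and C9 each carry a methyl group, C8 carries an amino group, and C3 carries a hydrogen. In a Kekulé drawing of this ring, C1-C9 and C8-C3 are the double bonds and C8-C9 is the single bond between them. C1-C3 forms between the two carbons that flank the nitrogen. C1-C9 and C8-C3 each drop to a single bond, and C8-C9 rises to a double bond. The product is bicyclic: the new bond is shared by a three-membered ring of C1, C3 and the nitrogen and a four-membered ring of C1, C3, C8 and C9. C1 now bears its methyl group on four single bonds, C3 bears its hydrogen on four single bonds, and C8 and C9 bear the amino and methyl groups on the double bond. In this class one molecule passes through the saddle point; level, geometries and harmonic frequencies: B3LYP-D3(BJ)/def2-SVP, gas phase; both barriers count from the minimum at the reactant end of the path. A barrier with zero-point energy is the electronic barrier plus the change in the energy that vibrations retain at absolute zero. This step has an electronic barrier of 96.6 kcal/mol; with zero-point energy it stands at 94.0 kcal/mol: a correction of -2.6 kcal/mol. Counted over 58 of the class's steps, the correction has a median of -2.4 kcal/mol; the middle four fifths reach from -2.9 kcal/mol to -1.6 kcal/mol; the step told here lies inside that range. For a further step of the class: its electronic barrier less 2.4 kcal/mol, margin 0.8 kcal/mol: enough in at least four of five counted steps. Here: 96.6 kcal/mol less 2.4 kcal/mol leaves 94.2 kcal/mol, against 94.0 kcal/mol computed: 0.2 kcal/mol apart, inside the margin.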